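Start with the drawing and read the groups off it: `C[N-:8][N+:9]#[C:1]C(F)(F)F.CS(=O)(=O)/[CH:5]=[CH:4]/C>>CS(=O)(=O)[C@@H:5]1[N:8](C)[N:9]=[C:1](C(F)(F)F)[C@H:4]1C`. On the left, C1 carries a trifluoromethyl group, N8 carries a methyl group, and N9 stands between them. In the alkene, C5 carries the methylsulfonyl group and C4 carries a methyl group. The step drawn here, read from left to right, is a 1,3-dipolar cycloaddition of a nitrile imine to an alkene. What has to happen? C1-C4 forms, N8-C5 forms, C1-N9 drops from a triple to a double bond, and C4-C5 drops to a single bond. The drawn product holds a five-membered ring.

How high should the barrier be? The forecaster reasoned that the trifluoromethyl group would leave the dipole electron-poor. The sulfonyl group should do the same to the alkene, so the forecaster expected an orbital match short of ideal. The methyl group on C4 should add a further penalty at the new bond. The forecaster judged that nitrile imines would pay little in distortion and would offset these costs. And the reaction energy? The forecaster reasoned that two pi bonds would give way to two sigma bonds. It expected a high-energy dipole to be consumed in forming a comfortable ring. It concluded that the reaction energy should be strongly negative.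

Now you need a convention. Unless something else is named, barriers are counted from the separated molecules and given in electronic energy, in the gas phase, at ωB97M-V/def2-TZVP//B3LYP-D3(BJ)/def2-SVP. Begin with the bare electronic energy, where the calculation gives a barrier of 2.4 kcal/mol in electronic energy above the separated molecules at ωB97M-V/def2-TZVP//B3LYP-D3(BJ)/def2-SVP in the gas phase. The blind forecast of 12.0 kcal/mol for the barrier in electronic energy above the separated molecules at ωB97M-V/def2-TZVP//B3LYP-D3(BJ)/def2-SVP in the gas phase was 9.6 kcal/mol too high.

What happens when you move along the kinds of energy? Zero-point energy comes next, and you reach a barrier of 3.7 kcal/mol in electronic energy with zero-point energy above the separated molecules at ωB97M-V/def2-TZVP//B3LYP-D3(BJ)/def2-SVP in the gas phase. Enthalpy brings a barrier of 3.1 kcal/mol in enthalpy above the separated molecules at ωB97M-V/def2-TZVP//B3LYP-D3(BJ)/def2-SVP in the gas phase. Then free energy enters, with a barrier of 18.1 kcal/mol in free energy (harmonic, 1 atm) above the separated molecules at ωB97M-V/def2-TZVP//B3LYP-D3(BJ)/def2-SVP in the gas phase. At B3LYP-D3(BJ)/def2-SVP in the gas phase, free energy (harmonic, 1 atm) in place of electronic energy raises the barrier, counted from the separated molecules, by 15.7 kcal/mol.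

What about the soft vibrations? The treatment of low modes after Grimme places each vibration's entropy between that of a harmonic oscillator and that of a free rotor, closer to the rotor the softer the vibration, and leaves zero-point energy and enthalpy harmonic. With it you have a barrier of 18.4 kcal/mol in free energy (low modes after Grimme, 1 atm) above the separated molecules at ωB97M-V/def2-TZVP//B3LYP-D3(BJ)/def2-SVP in the gas phase. Change the standard state and you read a barrier of 16.2 kcal/mol in free energy (harmonic, 1 M) above the separated molecules at ωB97M-V/def2-TZVP//B3LYP-D3(BJ)/def2-SVP in the gas phase. Apply the low-mode treatment there and you read a barrier of 16.5 kcal/mol in free energy (low modes after Grimme, 1 M) above the separated molecules at ωB97M-V/def2-TZVP//B3LYP-D3(BJ)/def2-SVP in the gas phase.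

Where does the step lead? The step shows a reaction energy of -62.8 kcal/mol in electronic energy between the minima at the two ends of the path at ωB97M-V/def2-TZVP//B3LYP-D3(BJ)/def2-SVP in the gas phase. The path has a reaction energy of -58.3 kcal/mol in electronic energy between the minima at the two ends of the path at B3LYP-D3(BJ)/def2-SVP in the gas phase. The two sides have a reaction energy of -73.4 kcal/mol in electronic energy between the separate, relaxed molecules of the two sides at ωB97M-V/def2-TZVP//B3LYP-D3(BJ)/def2-SVP in the gas phase. The blind forecast of -46.0 kcal/mol for the reaction energy in electronic energy between the separate, relaxed molecules of the two sides at ωB97M-V/def2-TZVP//B3LYP-D3(BJ)/def2-SVP in the gas phase was 27.4 kcal/mol too high.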